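`N[C:6](=[O:4])[CH2:7][CH2:9][CH3:5]`

Three bonds change as drawn. O4-H5 forms, C5-H5 breaks, and C7-C9 breaks. The labelled reaction is `N[C:6](=[O:4])[CH2:7][CH2:9][CH3:5]>>N[C:6]([OH:4])=[CH2:7].[CH2:5]=[CH2:9]`.

What does the starting molecule offer for this? In `N[C:6](=[O:4])[CH2:7][CH2:9][CH3:5]` the carbonyl carbon C6 carries O4 and the amino group, and a chain of three carbons runs from C6 through C7 and C9 to the methyl carbon C5, which holds H5. The hydrogen that O4 takes up sits at the end of that chain.

What becomes of the remaining bonds? C6-O4 drops to a single bond, and C7-C6 rises to a double bond; this gives `C=C(N)O`. C9-C5 rises to a double bond, and the two carbons leave as `C=C`. One molecule thus turns into two.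

Which atoms take part at the saddle point? They are H5, O4, C6, C7, C9 and C5, and at the saddle point the reacting atoms form a ring of six atoms.

How high is the climb to that ring, and at which level were the structures found? The saddle point and the minima on both sides of it were optimised at B3LYP-D3(BJ)/def2-SVP, and every other level is a single point on those structures. As a convention, energies are given in electronic energy at B3LYP-D3(BJ)/def2-SVP in the gas phase, unless something else is named, and a barrier is counted from the minimum at the reactant end of the path.

What does the geometry's own level give for the step? For the climb the calculation gives a barrier of 64.7 kcal/mol in electronic energy above the minimum at the reactant end of the path at B3LYP-D3(BJ)/def2-SVP in the gas phase. For the two products against the amide it gives a 49.3 kcal/mol reaction energy in electronic energy between the minima at the two ends of the path at B3LYP-D3(BJ)/def2-SVP in the gas phase.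

How does the number move at the second level, which keeps the same basis set? Here the calculation gives a barrier of 65.8 kcal/mol in electronic energy above the minimum at the reactant end of the path at B3LYP/def2-SVP//B3LYP-D3(BJ)/def2-SVP in the gas phase. Set against the geometry's own level, in electronic energy in the gas phase, the change from B3LYP-D3(BJ)/def2-SVP to B3LYP/def2-SVP//B3LYP-D3(BJ)/def2-SVP raises the barrier, counted from the minimum at the reactant end of the path, by 1.1 kcal/mol. Between the ends of the path the calculation finds a 47.9 kcal/mol reaction energy in electronic energy between the minima at the two ends of the path at B3LYP/def2-SVP//B3LYP-D3(BJ)/def2-SVP in the gas phase.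

And at the third level, the one whose name differs in both parts? For the reaction energy the calculation gives a 45.4 kcal/mol reaction energy in electronic energy between the minima at the two ends of the path at M06-2X/def2-TZVP//B3LYP-D3(BJ)/def2-SVP in the gas phase. For the climb it gives a barrier of 66.8 kcal/mol in electronic energy above the minimum at the reactant end of the path at M06-2X/def2-TZVP//B3LYP-D3(BJ)/def2-SVP in the gas phase. Set against the geometry's own level, in electronic energy in the gas phase, the change from B3LYP-D3(BJ)/def2-SVP to M06-2X/def2-TZVP//B3LYP-D3(BJ)/def2-SVP raises the barrier, counted from the minimum at the reactant end of the path, by 2.0 kcal/mol.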